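`O=[N+]([O-])c1ccc(/[CH:9]=[CH:4]/[CH2:5][S:3][C:8]#[N:1])cc1>>O=[N+]([O-])c1ccc([C@H:9]([N:1]=[C:8]=[S:3])[CH:4]=[CH2:5])cc1`

`C/[CH:9]=[CH:4]/[CH2:5][S:3][C:8]#[N:1]>>C[C@@H:9]([CH:4]=[CH2:5])[N:1]=[C:8]=[S:3]`

The pair shown is made of two reactions of a single class: from left to right as drawn, a [3,3]-sigmatropic rearrangement of an allylic cyanate or thiocyanate to an isocyanate or isothiocyanate each time.

The single change between the two structures is the group on C9: a 4-nitrophenyl group in the 4-nitrophenyl member, a methyl group in the methyl member. On the left-hand side of each reaction stands an allylic thiocyanate, in which the methylene carbon C5 carries S3, and S3 carries the cyano group of C8 and N1. On the right-hand side stands an isothiocyanate, in which N1 is the atom attached to the carbon skeleton, and C4 and C5 make up a terminal alkene. In both members the right-hand side has a bond that the left-hand side does not have, N1-C9, and S3-C5 is gone. Four drawn bonds between the same atoms differ as well: C8-S3 rises to a double bond, C5-C4 rises to a double bond, C4-C9 drops to a single bond, and N1-C8, drawn triple on the left, is drawn double on the right. The varied group is bonded directly to C9, an atom whose bonds change, on both sides of each reaction. On the left, C9 is an alkene carbon; on the right, it is a stereocentre bearing N1, C4 and the varied group. In the 4-nitrophenyl member, the nitro group stands on the ring carbon opposite the one bonded to C9.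

Lower means further towards the negative; at 1.0 kcal/mol or less apart, two reaction energies are too close to call; only the kind of energy changes; level and medium stay B3LYP-D3(BJ)/def2-SVP and the gas phase; both reaction energies are defined alike: the difference between the reactant and the product, each at its lowest located minimum, with the left-hand side subtracted; reactants and products keep the structures optimised at B3LYP-D3(BJ)/def2-SVP, where their harmonic frequencies are computed as well; the zero-point-corrected energy of a molecule is its electronic energy together with what its harmonic vibrations hold at absolute zero.

The reaction energies in electronic energy are -6.1 kcal/mol (the 4-nitrophenyl member) and -10.2 kcal/mol (the methyl member); the two differ by 4.1 kcal/mol, with the methyl member the lower.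

Taken in the zero-point-corrected energy, the reaction energy is -5.4 kcal/mol in the 4-nitrophenyl member's case and -9.2 kcal/mol in the methyl member's; the two differ by 3.8 kcal/mol, with the methyl member the lower.

On paper, the methyl member's reaction forwards and the 4-nitrophenyl member's backwards add up to an exchange, whose energy is the methyl member's reaction energy less the 4-nitrophenyl member's.

Between electronic energy and the zero-point-corrected energy the shifts in reaction energy are +0.7 kcal/mol for the 4-nitrophenyl member, +1.0 kcal/mol for the methyl member; with its sign, the difference is -4.1 kcal/mol before and -3.8 kcal/mol after the change, 0.3 kcal/mol apart.

In this class, where 205 pairs of 147 reactions are counted, 0.2 kcal/mol is the median size of a difference's change, 0.4 kcal/mol that of a reaction energy's shift; in eight pairs out of ten the change is 0.4 kcal/mol or less; 151 pairs can be ranked in electronic energy, and in the zero-point-corrected energy the ranking is unchanged in 148, reversed in none and lost, as too close, in 3; this pair is part of that count.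

In the case of one more pair from this class, take the difference as it stands in electronic energy and use that value in the zero-point-corrected energy: eight pairs out of ten stay within 0.4 kcal/mol; the ranking is kept in 148 of 151 ranked pairs; single reaction energies are shifted at least twice as much, 0.4 kcal/mol against 0.2 kcal/mol in the median; what is measured is the change of the kind of energy, not the error of the harmonic treatment.

This pair: a change of 0.3 kcal/mol in the difference, within the 0.4 kcal/mol that covers eight pairs in ten; the methyl member stays the lower member, in electronic energy and in the zero-point-corrected energy.

How often such an estimate holds was counted on some computed cases of the class; for further cases it may hold less often.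

With the geometries unchanged, a better level, ωB97M-V/def2-TZVP, gives electronic reaction energies of -0.4 kcal/mol for the 4-nitrophenyl member and -3.1 kcal/mol for the methyl member.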